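`COC(=O)[CH:3]=[N+:8]=[N-:1].C[C:9]#[CH:7]>>COC(=O)[C@H:3]1[N:8]=[N:1][C:9](C)=[CH:7]1`

`CN(C)C(=O)[CH:3]=[N+:8]=[N-:1].C[C:9]#[CH:7]>>CN(C)C(=O)[C@H:3]1[N:8]=[N:1][C:9](C)=[CH:7]1`

Read from left to right, both reactions drawn here are of one class: each is a 1,3-dipolar cycloaddition of a diazo compound to an alkyne.

What stays the same in the methoxycarbonyl member and the dimethylcarbamoyl member is the alkyne, propyne, and the diazo unit that meets it. In propyne the terminal carbon C7 carries a hydrogen and the internal carbon C9 carries the methyl group. In the diazo unit, C3 carries one hydrogen and is doubly bonded to N8, which bears a formal positive charge, and N8 is doubly bonded to the terminal N1, which bears a formal negative charge. Two bonds form, C3-C7 and N1-C9, and no bond breaks. In the same step C3-N8 drops to a single bond and the triple bond C7-C9 becomes a double bond. The one group that is changed is the carbonyl substituent on C3: a methyl ester in the methoxycarbonyl member, an amide with two methyl groups on its nitrogen in the dimethylcarbamoyl member. It sits directly on C3, an atom that gains a bond, with its carbonyl carbon attached there. Each product is a neutral five-membered ring of C3, N8, N1, C9 and C7, with double bonds N8-N1 and C7-C9, the methyl group on C9, and hydrogen and the changed group on C3.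

The geometries come from the gas phase for both media; all barriers here are electronic energies from one level, B3LYP-D3(BJ)/def2-SVP; either member's barrier starts from the separated molecules; a gap is called only where it is larger than 1.0 kcal/mol. In the gas phase, the methoxycarbonyl member has a barrier of 16.4 kcal/mol and the dimethylcarbamoyl member one of 16.7 kcal/mol; the gap, 0.3 kcal/mol, is too close to call. The barriers in a conductor-like polarizable continuum model of acetonitrile are 18.6 kcal/mol for the methoxycarbonyl member and 19.7 kcal/mol for the dimethylcarbamoyl member: the two lie 1.1 kcal/mol apart, and the methoxycarbonyl member has the lower barrier. The change from the gas phase to the conductor-like model of acetonitrile moves the methoxycarbonyl member's barrier by +2.2 kcal/mol and the dimethylcarbamoyl member's by +3.0 kcal/mol; the dimethylcarbamoyl member's barrier less the methoxycarbonyl member's makes a gap of +0.3 kcal/mol before the change and of +1.1 kcal/mol after, a move of 0.8 kcal/mol. Over 406 counted pairs, made of 379 reactions of this class, a barrier's move has a median size of 1.7 kcal/mol, a gap's move one of 0.6 kcal/mol, and eight of ten gaps move by no more than 1.3 kcal/mol; where the gap is called in the gas phase, in 281 pairs, the order holds in the conductor-like model of acetonitrile in 251, turns in 2 and is too close to call in 28; the count takes in this pair too. Turning to a further pair of the class, the gap in the gas phase carries over to the conductor-like model of acetonitrile as it is, within 1.3 kcal/mol in eight cases of ten; a barrier by itself moves by 1.7 kcal/mol in the median, at least twice as far as a gap (0.6 kcal/mol); how true the continuum model is lies outside these numbers. Worked on this pair: a move of 0.8 kcal/mol, within the allowance of 1.3 kcal/mol; in the gas phase the two are too close to call; in the conductor-like model of acetonitrile the methoxycarbonyl member has the lower barrier.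

How often such an estimate holds was counted on some computed cases of the class; for further cases it may hold less often.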